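Three bonds are at issue in `CC(=O)OC[CH2:5][C:2](=[O:7])[N-:3][Cl:1]>>CC(=O)OC[CH2:5][N:3]=[C:2]=[O:7].[Cl-:1]`: C5-N3 forms, while C5-C2 and N3-Cl1 break. The step drawn here, read from left to right, is a Hofmann rearrangement of an N-haloamide anion to an isocyanate and a halide ion.

Start with what sits on the reacting atoms. C5 is a methylene carbon, joined to C2 and to a second methylene carbon that carries the ester oxygen. C2 is the carbonyl carbon, with O7 double-bonded to it. N3 bears the formal negative charge and also Cl1. In the product, N3 is joined to C5 and C2, and chloride stands alone. C2-N3 rises to a double bond as drawn.

What has to be known? Is this one event or several? Does Cl1 leave N3 while C5 moves across, or does one change wait for the other? Which bond has travelled furthest at the saddle point? Where does the negative charge go? The drawing leaves all of this open.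

On the number of events, the path has a single stage. What are the starting lengths? The reactant has a C5-C2 distance of 1.54 Å at the reactant end of the path and an N3-Cl1 distance of 1.81 Å. The three contacts then stand at 2.06 Å for C5-N3 and 1.73 Å for C5-C2 and 2.48 Å for N3-Cl1 at the transition state. The new bond finishes with a C5-N3 distance of 1.44 Å at the product end of the path.

Distances of different bonds need a common yardstick. Here, charges are IAO charges and bond orders are Wiberg bond orders in the IAO basis, at B3LYP-D3(BJ)/ma-def2-SVP (with p functions on hydrogen). On that yardstick, N3-Cl1 has made 69% of its change in bond order at the transition state, and C5-C2 has made 39% of its change in bond order. C5-N3 has made 29% of its change in bond order, and the three forming and breaking bonds have made 45% of their change in bond order on average. Which bond is in front? Along the path C5-N3 lags behind N3-Cl1, and along the path C5-C2 lags behind N3-Cl1. Where does that place the saddle point between reactant and product? The transition state is central, with a synchronicity of 0.74 at the transition state.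

Does the departing chlorine take up the charge? The reactant has Cl1 with a charge of -0.14 e at the reactant end of the path and N3 with a charge of -0.55 e. The saddle point has Cl1 with a charge of -0.75 e at the transition state and N3 with a charge of -0.33 e.

Two questions remain: how high is the climb to that saddle point, and where does the step end? The level is ωB97M-V/def2-TZVP//B3LYP-D3(BJ)/ma-def2-SVP (with p functions on hydrogen) in a conductor-like polarizable continuum model of water, the energies are given in free energy (harmonic, 1 atm) and a barrier is counted from the minimum at the reactant end of the path, unless something else is named; the geometries were optimised in that medium too. The calculation gives a barrier that comes to 20.2 kcal/mol in free energy (harmonic, 1 atm) above the minimum at the reactant end of the path at ωB97M-V/def2-TZVP//B3LYP-D3(BJ)/ma-def2-SVP (with p functions on hydrogen) in a conductor-like polarizable continuum model of water. The step ends with a reaction energy of -42.4 kcal/mol in free energy (harmonic, 1 atm) between the minima at the two ends of the path at ωB97M-V/def2-TZVP//B3LYP-D3(BJ)/ma-def2-SVP (with p functions on hydrogen) in a conductor-like polarizable continuum model of water.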